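The bonds to be made and broken are read off the reaction as drawn: `C[C:7](C)=[C:5]=O.CC(=O)[C:6]#[CH:9]>>CC(=O)[C:6]1=[CH:9][C:5](=O)[C:7]1(C)C`. The step drawn here, read from left to right, is a [2+2] cycloaddition of a ketene with an alkyne to a cyclobutenone. In the ketene, C5 stands between the oxygen and C7 and is doubly bonded to each, and C7 carries two methyl groups. In the alkyne, a triple bond joins C6 and C9, with an acetyl group on C6 and a hydrogen on C9. Two new bonds link the molecules. C7-C6 forms between the dimethyl-substituted carbon of the ketene and the acetyl-bearing carbon of the alkyne. C5-C9 forms between the ketene carbon that bears the oxygen and the alkyne carbon that bears the hydrogen. C7-C5 drops to a single bond, and C9-C6 becomes a double bond. The product contains a four-membered carbocycle with the atoms in the sequence C7, C6, C9, C5. Its ketone carbon, C5, lies between C9 and C7, and the acetyl-bearing C6 is bonded directly to C7. No structure was relaxed in a solvent model: each such model acts on the gas-phase geometries as they are; the zero of every barrier is the separated molecules; every barrier here is an electronic energy at B3LYP-D3(BJ)/def2-SVP. This step's barrier is 17.0 kcal/mol in the gas phase and 17.4 kcal/mol in a conductor-like polarizable continuum model of acetonitrile: a change of +0.4 kcal/mol. In the class as counted, 80 steps, the median of the shifts is -1.7 kcal/mol, and -3.2 kcal/mol to -0.4 kcal/mol is the span of eight in ten; this step is one of the counted; it lies above that span. As for a further step of this class, take 1.7 kcal/mol off the value in the gas phase, and the result estimates that step's barrier in the conductor-like model of acetonitrile, in most cases within 1.5 kcal/mol, the farthest that the span runs from its median; such a margin leaves the continuum model's own error aside; more than half of the median shift is margin here (1.5 kcal/mol of 1.7 kcal/mol): the direction carries to a further step, the size much less so. For the step at hand, 17.0 kcal/mol less 1.7 kcal/mol gives 15.3 kcal/mol; computed in the conductor-like model of acetonitrile, the barrier is 17.4 kcal/mol, so that 2.1 kcal/mol lies between the two, outside the margin; with nothing taken off the gap would be 0.4 kcal/mol: on this step the rule does worse than leaving the barrier as it is.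

How often such an estimate holds was counted on some computed cases of the class; for further cases it may hold less often.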